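I start with what the forecaster could see: the two drawn structures, the list of bonds that change, the level and the medium. It saw no energy, no length, no bond order. I put myself in the same seat.

The reactant is `C[C:5](N[CH3:6])=[C:3](N)[NH2:1]`. The products are `[H]/[N:1]=[C:3](\N)[C:5]1(C)N[CH2:6]1` and `[H][H]`. I read off the changes. H1 sits on N1. H6 sits on C6, the methyl carbon on the other nitrogen. C6-H6 breaks. N1-H1 breaks. H1-H6 forms. C6-C5 forms, and that gives a ring of three atoms in the product: C5, C6 and the nitrogen between them. C3-C5 drops to a single bond. C3-N1 rises to a double bond. The reacting atoms are H1, N1, C3, C5, C6 and H6, a ring of six atoms at the transition state.

Now the forecast. The forecaster reasoned that losing dihydrogen by heat alone should be costly. It reasoned that two strong bonds to hydrogen must break while the new molecule would form only at the very end. It thought that the small ring would add to the cost of the product. It argued that the amino groups and the methyl group should stabilise the reactant over the product, so the hurdle would be raised by them. From a costly product the forecaster inferred that the transition state should be late. It expected the two hydrogens to be close to their final distance there. It expected N1-H1 to be well stretched.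

Now I go through the calculation, geometry before energy. I ask where the two hydrogens stand. The optimised saddle point has H1-H6 at 1.13 Å at the transition state, against H1-H6 at 0.77 Å at the product end of the path. The blind forecast of 1.05 Å for H1-H6 at the transition state is 0.08 Å shorter than the calculated value and counts as a hit.

Next the bond from nitrogen to hydrogen. It starts with N1-H1 at 1.01 Å at the reactant end of the path, and the saddle point shows N1-H1 at 1.22 Å at the transition state. On that stretch: the forecast of 1.45 Å for N1-H1 is 0.23 Å longer than the calculated value.

The carbon side completes the ring. I find C6-H6 at 1.67 Å and C6-C5 at 1.85 Å.

How far has each bond come? I fix the convention: bond orders are Wiberg bond orders in the IAO basis and charges are IAO charges, at B3LYP-D3(BJ)/def2-SVP. Then I take the bonds one by one. C6-H6 has made 58% of its change in bond order at the transition state. C6-C5 has made 49% of its change in bond order. N1-H1 has made 40% of its change in bond order, and H1-H6 has made 36% of its change in bond order. As a single figure, the four forming and breaking bonds have made 46% of their change in bond order on average. As for where the saddle point lies, the blind forecast that the transition state would be late does not hold: the saddle point is central.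

What moves at the top? The saddle point carries a single imaginary frequency of 1622i cm-1. In that motion H1-H6 makes up 54% of the stretching of the four forming and breaking bonds in the imaginary mode, and C6-C5 makes up 1% of the stretching of the four forming and breaking bonds in the imaginary mode.

Now the height. I need a convention for energies: the level is M06-2X/def2-TZVP//B3LYP-D3(BJ)/def2-SVP in the gas phase and the energies are given in electronic energy, unless something else is named; a barrier is counted from the minimum at the reactant end of the path. The cheap level of the geometry yields a barrier of 92.0 kcal/mol in electronic energy above the minimum at the reactant end of the path at B3LYP-D3(BJ)/def2-SVP in the gas phase. A second functional returns a barrier of 96.1 kcal/mol in electronic energy above the minimum at the reactant end of the path at ωB97M-V/def2-TZVP//B3LYP-D3(BJ)/def2-SVP in the gas phase. The number I commit to is a barrier of 95.8 kcal/mol in electronic energy above the minimum at the reactant end of the path at M06-2X/def2-TZVP//B3LYP-D3(BJ)/def2-SVP in the gas phase. Set against it, the blind forecast of 72.0 kcal/mol for the barrier in electronic energy above the minimum at the reactant end of the path at M06-2X/def2-TZVP//B3LYP-D3(BJ)/def2-SVP in the gas phase lies 23.8 kcal/mol under the calculated value.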